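What stands on each side of the step `O=C[C@]1(c2ccccc2)C[C@H:4]2[CH:7]=[CH:5][C@@H:3]1[C:1](=O)[O:9]2>>O=[C:1]=[O:9].O=C[C@]1(c2ccccc2)C[CH:4]=[CH:7][CH:5]=[CH:3]1`, and which bonds between its labelled atoms are gone or new on the product side?

The bonds that break end at C3 and C4, the two bridgehead carbons of the reactant, each of which bears one hydrogen. C3 is bonded to the carbonyl carbon C1, to the alkene carbon C5 and to the ring carbon that carries a phenyl group and a formyl group. C4 is bonded to the ring oxygen O9, to the alkene carbon C7 and to a methylene carbon.

As drawn, from left to right, this step is a retro-Diels-Alder loss of carbon dioxide from the bicyclic adduct of a 2-pyrone and an alkene.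

The reactant `O=C[C@]1(c2ccccc2)C[C@H:4]2[CH:7]=[CH:5][C@@H:3]1[C:1](=O)[O:9]2` is a bridged lactone in which three two-atom bridges span C3 and C4: the alkene, the ester unit of C1 and O9, and the saturated pair made up of the methylene carbon and its substituted neighbour. The product side holds two molecules. Carbon dioxide `O=[C:1]=[O:9]` contains C1, O9 and the carbonyl oxygen of the lactone. The other molecule, `O=C[C@@]1(c2ccccc2)[CH:3]=[CH:5][CH:7]=[CH:4]C1`, is a cyclohexadiene, a six-membered carbocycle of C3, C5, C7, C4 and the saturated pair. The bonds that are gone are C3-C1 and C4-O9. No two atoms are bonded on the product side that were unbonded in the reactant. C3-C5 rises to a double bond, C7-C4 rises to a double bond, O9-C1 rises to a double bond, and C5-C7 drops to a single bond.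

The geometries come from B3LYP-D3(BJ)/def2-SVP and stay the same at both levels; the comparison is of electronic energies in the gas phase; each reaction energy is taken between the separate, relaxed molecules of the two sides. This step's reaction energy reads -5.3 kcal/mol at M06-2X/def2-TZVP and -3.6 kcal/mol at ωB97M-V/def2-TZVP: the reaction energy shifts by +1.7 kcal/mol. Over 384 counted steps of this class, the median shift is +1.8 kcal/mol and eight of ten fall between +1.4 kcal/mol and +2.4 kcal/mol; among those counted, this step lies inside that span. As to a further step of the class, its reaction energy at M06-2X/def2-TZVP plus 1.8 kcal/mol stands for the one at ωB97M-V/def2-TZVP; 0.6 kcal/mol is the margin, as far as that span reaches from the median; such a margin covers the move from one level to the other and says nothing of the error left at the second. Worked on this step, -5.3 kcal/mol plus 1.8 kcal/mol makes -3.5 kcal/mol; the calculation at ωB97M-V/def2-TZVP has -3.6 kcal/mol; the difference, 0.1 kcal/mol, is inside the margin.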